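The question is how high the barrier of the step `CN(C)C(=O)[C:4]1=[CH:8][C@@H:1](C)[C:6](=[O:7])[CH2:9]1>>CN(C)C(=O)[C:4](/[CH:8]=[CH:1]\C)=[CH2:9].[C-:6]#[O+:7]` is, and what that number depends on.

C1-C6 and C9-C6 have to break; both are bonds of the ring carbon C6, which carries O7. C1-C8 rises to a double bond, C4-C9 rises to a double bond and C8-C4 drops to a single bond. C6-O7, a double bond in the reactant, is drawn as a triple bond in the product. No new bond joins two atoms that were apart. The reactant as drawn holds a five-membered ring that carries a methyl group and the dimethylamide group. As drawn, from left to right, this step is a cheletropic loss of carbon monoxide from a cyclic ketone to a diene.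

Between these two ends lies one saddle point, and that leaves open what "the barrier" is. A barrier is a difference of two energies. Which kind of energy is meant, and from which point on the path is it counted? How high is the saddle point then? And what becomes of the number when the method of the energy calculation changes and the geometries stay as they are?

Here barriers are counted from the reactant at its lowest located minimum; unless something else is named they are given in electronic energy, in the gas phase, at ωB97M-V/def2-TZVP//B3LYP-D3(BJ)/def2-SVP. For this step the calculation finds a barrier of 57.8 kcal/mol in electronic energy above the reactant at its lowest located minimum at ωB97M-V/def2-TZVP//B3LYP-D3(BJ)/def2-SVP in the gas phase.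

That is one number for one saddle point. The geometries can be kept while the energy is evaluated by other methods. On the geometries optimised at B3LYP-D3(BJ)/def2-SVP, the saddle point's and those of the minima on both sides, the barrier in electronic energy above the reactant at its lowest located minimum in the gas phase comes to 55.1 kcal/mol at B3LYP-D3(BJ)/def2-SVP, 53.4 kcal/mol at B3LYP-D3(BJ)/6-31G(d), 62.6 kcal/mol at PBE0-D3(BJ)/def2-SVP and 57.8 kcal/mol at ωB97M-V/def2-TZVP. Each comparison now starts from the method that produced the geometries. Going from B3LYP-D3(BJ)/def2-SVP to B3LYP-D3(BJ)/6-31G(d)//B3LYP-D3(BJ)/def2-SVP, in electronic energy in the gas phase, lowers the barrier, counted from the reactant at its lowest located minimum, by 1.8 kcal/mol. In the second comparison, going from B3LYP-D3(BJ)/def2-SVP to PBE0-D3(BJ)/def2-SVP//B3LYP-D3(BJ)/def2-SVP, in electronic energy in the gas phase, raises the barrier, counted from the reactant at its lowest located minimum, by 7.4 kcal/mol.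

What remains is where the step leads. The path ends at `C=C(/C=C\C)C(=O)N(C)C` and `[C-]#[O+]`. The step carries a 25.4 kcal/mol reaction energy in electronic energy between the minima at the two ends of the path at ωB97M-V/def2-TZVP//B3LYP-D3(BJ)/def2-SVP in the gas phase. Beside it stands a 29.8 kcal/mol reaction energy in electronic energy between the minima at the two ends of the path at B3LYP-D3(BJ)/def2-SVP in the gas phase.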